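`C=C(C)[CH:6](C)[NH2:2].N=[C:5]=[NH:8]`

Two bonds have to form, C5-H6 and N8-H2, and two have to break, C6-H6 and N2-H2. C6-N2 rises to a double bond and N8-C5 drops to a single bond. In the drawn structures, H6 leaves C6 for C5 and H2 leaves N2 for N8; `C=C(C)[CH:6](C)[NH2:2]` and `N=[C:5]=[NH:8]` become `[H]/[N:2]=[C:6](\C)C(=C)C` and `[H]/N=[CH:5]\[NH2:8]`. At the saddle point the reacting atoms form a ring of six atoms: C5, H6, C6, N2, H2 and N8.

A sceptic asks where that saddle point comes from. It and the minima on both sides were optimised at B3LYP-D3(BJ)/def2-SVP, and every other level in this text is a single point on those geometries. What then has to be known? How high is the barrier at each level, what is the reaction energy, and how far apart do the levels put them?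

What follows is electronic energy at B3LYP-D3(BJ)/def2-SVP in the gas phase wherever nothing else is named, with each barrier counted from the separated molecules. The calculation finds a barrier of 31.4 kcal/mol in electronic energy above the separated molecules at B3LYP-D3(BJ)/def2-SVP in the gas phase. Do the products lie below the reactants? The step has a reaction energy of -5.1 kcal/mol in electronic energy between the separate, relaxed molecules of the two sides at B3LYP-D3(BJ)/def2-SVP in the gas phase.

What does B3LYP/def2-SVP say, the level that leaves the dispersion term out? This single point carries a barrier of 37.4 kcal/mol in electronic energy above the separated molecules at B3LYP/def2-SVP//B3LYP-D3(BJ)/def2-SVP in the gas phase. Its counterpart for the two sides is a reaction energy of -5.5 kcal/mol in electronic energy between the separate, relaxed molecules of the two sides at B3LYP/def2-SVP//B3LYP-D3(BJ)/def2-SVP in the gas phase. At B3LYP-D3(BJ)/def2-SVP, in electronic energy, the D3(BJ) dispersion term lowers the barrier, counted from the separated molecules, by 6.1 kcal/mol.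

How high is the barrier at M06-2X/def2-TZVP? On the same geometries the calculation arrives at a barrier of 42.1 kcal/mol in electronic energy above the separated molecules at M06-2X/def2-TZVP//B3LYP-D3(BJ)/def2-SVP in the gas phase. Alongside it comes a reaction energy of -3.2 kcal/mol in electronic energy between the separate, relaxed molecules of the two sides at M06-2X/def2-TZVP//B3LYP-D3(BJ)/def2-SVP in the gas phase. And the shift against the geometry's own level? In electronic energy in the gas phase, the change from B3LYP-D3(BJ)/def2-SVP to M06-2X/def2-TZVP//B3LYP-D3(BJ)/def2-SVP raises the barrier, counted from the separated molecules, by 10.8 kcal/mol.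

What does ωB97M-V/def2-TZVP bring to this saddle point? That single point yields a barrier of 42.0 kcal/mol in electronic energy above the separated molecules at ωB97M-V/def2-TZVP//B3LYP-D3(BJ)/def2-SVP in the gas phase. For the two sides there is a reaction energy of -3.9 kcal/mol in electronic energy between the separate, relaxed molecules of the two sides at ωB97M-V/def2-TZVP//B3LYP-D3(BJ)/def2-SVP in the gas phase. One question remains: how large is the shift this time? In electronic energy in the gas phase, the change from B3LYP-D3(BJ)/def2-SVP to ωB97M-V/def2-TZVP//B3LYP-D3(BJ)/def2-SVP raises the barrier, counted from the separated molecules, by 10.7 kcal/mol.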